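Student: How does this sulfonium ylide turn into an alkene and a sulfide?

Tutor: Start at the reactant end of the path, where every bond of the reactant is still intact, and read the structure `CC[S+:1]([CH2:9][CH3:8])[CH-:4]c1ccoc1`. Atom S1 carries the formal positive charge and three carbons: an unlabelled ethyl group, C9 and C4. C9 is bonded to C8, and this pair makes up a second ethyl group, with H8 as one of the hydrogens on C8. C4 carries the formal negative charge, one hydrogen and the ring. The ring is a furan, five atoms with one oxygen. S1 and C4 are directly bonded.

Drawn from left to right, the step reads `CC[S+:1]([CH2:9][CH3:8])[CH-:4]c1ccoc1>>[CH2:8]=[CH2:9].CC[S:1][CH2:4]c1ccoc1`. As drawn, from left to right, this step is an alpha',beta elimination of a free sulfonium ylide over five centres, the ylide carbon taking the beta hydrogen, giving an alkene and a sulfide.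

Compare the two sides atom by atom. H8-C4 forms, H8-C8 breaks and C9-S1 breaks, while C8-C9 rises to a double bond. On the right, S1 bears the ethyl group and C4 and has no formal charge, and C4 holds two hydrogens, the former H8 among them, along with the ring. C8 and C9 leave as `C=C`, and the sulfide is `CCSCc1ccoc1`.

Two conventions come in here. The bond orders are of Wiberg's kind, in the IAO basis and the charges are IAO charges. What follows is electronic energy at B3LYP-D3(BJ)/def2-SVP in the gas phase, with each barrier counted from the minimum at the reactant end of the path, wherever nothing else is named.

Look along the climb at H8-C4, H8-C8 and C9-S1: the point at 50% of the stretch of the path in which the bonds change has an electronic energy at B3LYP-D3(BJ)/def2-SVP in the gas phase of 10.8 kcal/mol above the minimum at the reactant end of the path, with 1.81 Å for H8-C4 (bond order 0.17), 1.17 Å for H8-C8 (0.77), 2.38 Å for C9-S1 (0.43).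

Where does the transition state lie? The transition state comes at 56% of the stretch of the path in which the bonds change.

How high is that saddle point? The climb comes out as an 11.4 kcal/mol barrier above the minimum at the reactant end of the path, in electronic energy at B3LYP-D3(BJ)/def2-SVP in the gas phase. Beside it stands a 21.0 kcal/mol barrier above the minimum at the reactant end of the path, in electronic energy at ωB97M-V/def2-TZVP//B3LYP-D3(BJ)/def2-SVP in the gas phase.

At the transition state, how does C9-S1 stand against H8-C4 and H8-C8? C9-S1 is further along than H8-C4 at the transition state, and C9-S1 is further along than H8-C8 at the transition state.

Do H8-C8 and H8-C4 change together or one after the other? Along the path H8-C8 and H8-C4 change together.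

Is the transition state early or late? Early or late is judged here by the bond orders: on average the three forming and breaking bonds have come 38% of their way at the transition state (early under 40%, late over 60%), which makes it early; the place on the way, in per cent of the stretch, is a second measure.

Turn once more to H8-C4, H8-C8 and C9-S1: the point at 100% of the stretch of the path in which the bonds change has an electronic energy at B3LYP-D3(BJ)/def2-SVP in the gas phase of 18.2 kcal/mol below the minimum at the reactant end of the path, with 1.11 Å for H8-C4 (bond order 0.89), 2.11 Å for H8-C8 (0.04), 2.81 Å for C9-S1 (0.07).

The point at 100% of that stretch is not the path's end: its energy stands 8.9 kcal/mol above the minimum at the product end of the path. The calculation gives a reaction energy of -27.1 kcal/mol between the minima at the two ends of the path, in electronic energy at B3LYP-D3(BJ)/def2-SVP in the gas phase.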